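`CC[c:7]1o[cH:8][cH:4][cH:3]1.[CH2:6]=[CH2:9]`

Which bonds have to be made here, and which broken? Two bonds form, C7-C6 and C8-C9, and no bond breaks outright. C6-C9 drops to a single bond. C7-C3 drops to a single bond, and C4-C8 drops to a single bond as well. C3-C4 rises to a double bond. You start from `CC[c:7]1[cH:3][cH:4][cH:8]o1`, with the ethyl group on C7, and `C=C`, and you end at `CC[C@]12C=C[C@H](CC1)O2`. As drawn, from left to right, this step is a Diels-Alder reaction. At the saddle point the reacting atoms form a ring of six atoms.

That saddle point and the minima on both sides were optimised at B3LYP-D3(BJ)/def2-SVP in the gas phase. Every other level you meet today is a single point on those geometries. What is open, then? How high is the barrier? What do the other two levels give for this saddle point? What becomes of the reaction energy? And by how much does each barrier differ from the first one?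

From here on, energies are given in electronic energy at B3LYP-D3(BJ)/def2-SVP in the gas phase, unless something else is named, and a barrier is counted from the separated molecules. How high, then? For the structures as optimised, you get a barrier in electronic energy above the separated molecules at B3LYP-D3(BJ)/def2-SVP in the gas phase that comes to 19.5 kcal/mol. Keep the structures and take the next level, and the calculation has a barrier in electronic energy above the separated molecules at B3LYP/6-31G(d)//B3LYP-D3(BJ)/def2-SVP in the gas phase that comes to 25.8 kcal/mol. One further level on the same structures brings you to a barrier in electronic energy above the separated molecules at ωB97X-D/def2-TZVP//B3LYP-D3(BJ)/def2-SVP in the gas phase that comes to 24.4 kcal/mol.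

Now look at the two ends of the step, the product set against the starting molecules. How does the reaction come out? You begin with a reaction energy of -11.9 kcal/mol in electronic energy between the separate, relaxed molecules of the two sides at B3LYP-D3(BJ)/def2-SVP in the gas phase. In the same order of levels, next comes a reaction energy of -7.2 kcal/mol in electronic energy between the separate, relaxed molecules of the two sides at B3LYP/6-31G(d)//B3LYP-D3(BJ)/def2-SVP in the gas phase. The third entry is a reaction energy of -13.7 kcal/mol in electronic energy between the separate, relaxed molecules of the two sides at ωB97X-D/def2-TZVP//B3LYP-D3(BJ)/def2-SVP in the gas phase.

Back to the barrier, and to the distance between the levels. What separates the second level from the one that found the geometry? Going from B3LYP-D3(BJ)/def2-SVP to B3LYP/6-31G(d)//B3LYP-D3(BJ)/def2-SVP, in electronic energy in the gas phase, raises the barrier, counted from the separated molecules, by 6.2 kcal/mol. And the third level? Going from B3LYP-D3(BJ)/def2-SVP to ωB97X-D/def2-TZVP//B3LYP-D3(BJ)/def2-SVP, in electronic energy in the gas phase, raises the barrier, counted from the separated molecules, by 4.9 kcal/mol.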